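How far along its path does the saddle point of this step lie, and where does that place the step among others of its class? At the reactant end of the path, before any bond has started to change, there is one open-chain molecule, and the step as drawn is `O=C(C(F)(F)F)[C:1](COC/[CH:3]=[CH:9]/[CH:7]=[CH2:4])=[CH2:2]>>O=C(C(F)(F)F)[C@@:1]12COC[C@H:3]1[CH:9]=[CH:7][CH2:4][CH2:2]2`. As drawn, from left to right, this step is an intramolecular Diels-Alder reaction.

The chain holds a conjugated diene of four carbons, C3, C9, C7 and C4, with double bonds at C9-C3 and C4-C7 and a single bond at C7-C9. C4 is a methylene end of the diene. C9 and C7 each bear one hydrogen. C3, at the other end of the diene, bears one hydrogen and a tether that runs through a methylene group, an ether oxygen and another methylene group to C1. C1 and C2 share a separate double bond, C2-C1. C2 is a methylene end with two hydrogens. C1 bears no hydrogen: it carries the tether and a trifluoroacetyl group, whose ketone carbon is bonded to C1 and to the trifluoromethyl group.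

Two new bonds are needed to reach the product. C4-C2 forms between the two methylene ends. C3-C1 forms between the two carbons that carry the tether. No bond breaks outright. Instead, C2-C1 drops to a single bond, C4-C7 drops to a single bond, C9-C3 drops to a single bond, and C7-C9 rises to a double bond.

The product, `O=C(C(F)(F)F)[C@:1]12[CH2:2][CH2:4][CH:7]=[CH:9][C@@H:3]1COC2`, has two fused rings that share the C3-C1 bond. The six-membered carbon ring runs through C1, C2, C4, C7, C9 and C3, and its one double bond lies at C7-C9. The five-membered ring runs through C1, a methylene group, the ether oxygen, the other methylene group and C3. C2 and C4 are now ring methylene groups. C1 has four carbon neighbours, one of them the ketone carbon of the trifluoroacetyl group, and C3 keeps its hydrogen. Both are stereocentres as drawn. The transition state is trans in shape, with the carbonyl of the trifluoroacetyl group s-cis to the C2-C1 double bond.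

How far a bond has come means the share that it has made of its change in Wiberg bond order between the path's two ends; energies are electronic, at B3LYP-D3(BJ)/def2-SVP, in the gas phase, counted from the minimum at the reactant end of the path. 12.5 kcal/mol up to the saddle point, -30.0 kcal/mol from end to end of the path. At the saddle point C4-C2 measures 2.17 Å (bond order 0.42) and C3-C1 measures 2.41 Å (bond order 0.20). On the mean the two forming bonds have come 31% of their way at the saddle point; the 166 steps of its class computed alike show a median of 35%, eight of ten between 33% and 38%: this step lies under the lower end of that span. Cut in two at their median reaction energy, -36.3 kcal/mol, these steps part so: the more downhill half has its saddle points at a median of 34%, the other half at 37%: in this class the bonds have come less far at the saddle points of the more downhill steps; this step is of the less downhill half. Beside two other classes computed alike, from the most downhill on, each with its median reaction energy and the median of how far the bonds have come at its saddle points: this step's own class, 166 steps: -36.3 kcal/mol, 35%; 66 steps of the kind a transfer of two hydrogens from formic acid to a carbonyl group, drawn as one step: -17.7 kcal/mol, 42%; 46 steps of the kind a 1,3-shift of a silyl group from nitrogen to oxygen: +9.2 kcal/mol, 51%. A next step of this step's class has 3 points to allow for around the class's median: eight of ten or more of its steps keep within that; less far the more downhill that next step is.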